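`C[N+:4](C)([C@H:5](c1ccccn1)[CH:7]=[CH2:6])[O-:9]`

The nitrogen N4 of `C[N+:4](C)([C@H:5](c1ccccn1)[CH:7]=[CH2:6])[O-:9]` carries a formal positive charge and bears two methyl groups, the oxygen O9 with its formal negative charge, and the stereogenic carbon C5. Next to N4, C5 bears a hydrogen, a pyridine ring joined through the ring carbon beside the ring nitrogen, and a vinyl group, whose inner carbon C7 is double-bonded to the terminal methylene carbon C6. The product drawn for this step is `C[N:4](C)[O:9][CH2:6]/[CH:7]=[CH:5]/c1ccccn1`. As drawn, from left to right, this step is a [2,3]-Meisenheimer rearrangement of an allylic amine oxide. Across the three carbons C5, C7 and C6, the bond C5-N4 breaks and the new bond C6-O9 forms. C6-C7 drops to a single bond and C7-C5 rises to a double bond. In the product, O9 links N4 to the methylene carbon C6, and both formal charges are gone. C5 is now an alkene carbon, and the new double bond is drawn trans, with the pyridine ring on C5 across from C6 on C7. On geometries from B3LYP-D3(BJ)/def2-SVP throughout: electronic energies in the gas phase, with barriers from the reactant at its lowest located minimum. The barrier of this step: 6.5 kcal/mol at B3LYP-D3(BJ)/def2-SVP; 7.4 kcal/mol at B3LYP-D3(BJ)/def2-TZVP; the move, +0.9 kcal/mol. In its class the 91 steps computed alike have a median move of +2.3 kcal/mol; eight of ten of those steps lie between +0.9 kcal/mol and +3.3 kcal/mol: this step lies at the lower edge of that span. What carries over to a next step computed alike is the barrier at B3LYP-D3(BJ)/def2-SVP plus the class's median, with an allowance of 1.4 kcal/mol, as an estimate of the barrier at B3LYP-D3(BJ)/def2-TZVP: the sum lay that near in eight of ten or more of the steps counted. With nothing added this step's barriers at B3LYP-D3(BJ)/def2-SVP and at B3LYP-D3(BJ)/def2-TZVP lie 0.9 kcal/mol apart; once the median is added the distance is 1.4 kcal/mol (the sum: 8.8 kcal/mol): within the allowance; for this one step adding the median widens the miss. This step is one of the 91 steps counted.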